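The question: which bonds change in the step `CO/[CH:5]=[CH:3]/[O:4][CH2:9][C:8]#[CH:2]>>CO[C@H:5]([CH:2]=[C:8]=[CH2:9])[CH:3]=[O:4]`, and how high is its barrier?

The bond C5-C2 has to be made and the bond O4-C9 has to be broken. As drawn, from left to right, this step is a propargyl Claisen-type [3,3]-sigmatropic rearrangement to an allene. The reactant is an open chain with no ring. At one end a methoxy group sits on C5, and C5 also carries one hydrogen. C5 is joined by a double bond, drawn trans, to C3, which carries one hydrogen and O4. O4 links C3 to the methylene carbon C9, and C9 is bonded to C8. C8 and C2 share a triple bond, and C2 is the terminal alkyne carbon with its one hydrogen. C5 and C2 stand at the two ends of the chain C5, C3, O4, C9, C8, C2, and they are not bonded in the reactant. At the saddle point these reacting atoms form a ring of six atoms.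

Four further bonds change their order. C5-C3 drops to a single bond. C3-O4 rises to a double bond. C9-C8 rises to a double bond. C8-C2 is a triple bond in the reactant and a double bond in the product. The product `[CH2:9]=[C:8]=[CH:2][C@H:5]([CH:3]=[O:4])OC` holds two new groups: an aldehyde group at C3, and an allene running through C2, C8 and C9, with C9 as its methylene end. C5 now bears the methoxy group, one hydrogen, the aldehyde carbon C3 and the allene carbon C2, and it is a stereocentre with the configuration as drawn.

Geometries from B3LYP-D3(BJ)/def2-SVP; on them electronic energies in the gas phase, barriers from the reactant at its lowest located minimum. This step's barrier is 23.7 kcal/mol at B3LYP-D3(BJ)/def2-SVP and 22.4 kcal/mol at B3LYP-D3(BJ)/def2-TZVP: it moves by -1.3 kcal/mol. That move has a median of -1.1 kcal/mol in its class (112 steps computed alike) and runs from -1.8 kcal/mol to +0.3 kcal/mol in eight of ten: this step lies inside that span. The barrier at B3LYP-D3(BJ)/def2-SVP with the class's median added came within 1.4 kcal/mol of the barrier at B3LYP-D3(BJ)/def2-TZVP in eight of ten or more of these steps: allow for as much on a next step of the class. On this step itself 23.7 kcal/mol with the median added gives 22.6 kcal/mol, 0.2 kcal/mol from the 22.4 kcal/mol at B3LYP-D3(BJ)/def2-TZVP: within that allowance; taken as it is, the barrier at B3LYP-D3(BJ)/def2-SVP misses that at B3LYP-D3(BJ)/def2-TZVP by 1.3 kcal/mol; this step is itself among the 112 steps counted.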